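Start with the drawing and with the groups on its reacting atoms: `N#CC[C:3]#[N+:4][S-:1].C[C:7](C)=[CH:8]OC(F)(F)F>>C[C:7]1(C)[S:1][N:4]=[C:3](CC#N)[C@H:8]1OC(F)(F)F`. As drawn, from left to right, this step is a 1,3-dipolar cycloaddition of a nitrile sulfide to an alkene.

What stands on the three-atom partner? Its chain runs through S1, N4 and C3. S1 carries the formal negative charge and N4 the formal positive charge, and a triple bond joins N4 to C3. S1 and N4 bear no further group. C3 bears one substituent, a cyanomethyl group: a methylene carbon that carries a cyano group. The nitrile carbon of that group therefore stands two bonds away from C3.

What does the alkene bring to the other side? Its double bond joins C7 and C8. C7 bears two methyl groups and no hydrogen. C8 bears one hydrogen and a trifluoromethoxy group, attached through its oxygen atom, and the three fluorine atoms stand on the carbon beyond that oxygen. The two ends of the double bond thus carry different groups.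

Which end of one partner meets which end of the other? The product settles this by its connectivity. S1 is bound to C7, the carbon with the two methyl groups. C3, the carbon with the cyanomethyl group, is bound to C8, the carbon with the trifluoromethoxy group.

Which bonds change between the two sides? Two new bonds form, C3-C8 and S1-C7, and no bond breaks. C3-N4 goes from a triple bond to a double bond. C8-C7 drops to a single bond. The formal charges on S1 and N4 are gone in the product, and the cyano group is drawn the same on both sides.

What does the product look like? The ring runs from S1 through N4, C3 and C8 to C7 and back to S1, which makes five ring atoms. C7 now holds four single bonds: to S1, to C8 and to its two methyl groups. C3 keeps the cyanomethyl group. C8 keeps its hydrogen and its trifluoromethoxy group, and the drawing gives this carbon a defined configuration.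

At B3LYP-D3(BJ)/def2-SVP in the gas phase: electronic energies, counted from the complex of the two partners; a bond's progress is the share made of its change in Wiberg bond order between the path's two ends. This step's barrier is 15.0 kcal/mol and its reaction energy -37.6 kcal/mol. At the saddle point C3-C8 measures 2.19 Å (bond order 0.29) and S1-C7 measures 2.90 Å (bond order 0.21). There the two forming bonds have come 26% of their way on the mean; in its class, 410 steps computed alike, the median is 27% and eight of ten lie between 22% and 32%: this step lies inside that span. Cut in two at their median reaction energy, -33.6 kcal/mol, these steps part so: the more downhill half has its saddle points at a median of 26%, the other half at 29%: in this class the bonds have come less far at the saddle points of the more downhill steps; this step is of the more downhill half. The 87 classes computed alike, cut in three by their median reaction energies: in the most downhill third (-107.9 kcal/mol to -31.5 kcal/mol) the classes' saddle points lie at a median of 27%, in the middle third at 39%, in the third at the uphill end (-9.5 kcal/mol to +39.7 kcal/mol) at 51%; this step's class, at -33.6 kcal/mol, is of the first third; for related steps textbooks know this direction, the more downhill the earlier the saddle point, as the Hammond postulate. In this step's class the bonds have come within 5 points of the class's median in eight of ten or more of the steps: so much to allow for on a next step of the class; less far the more downhill that next step is. With the geometries unchanged, a better level, ωB97M-V/def2-TZVP, gives this step a reaction energy of -47.6 kcal/mol. At ωB97M-V/def2-TZVP the median reaction energy for this step's class would be about -44 kcal/mol in place of -33.6 kcal/mol.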